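Which bonds have to be made and which broken in `C1CC1[N+:6](=[CH2:4])[O-:8].C/[CH:2]=[CH:9]/C=O>>C[C@H:2]1[CH2:4][N:6](C2CC2)[O:8][C@@H:9]1C=O`? The step drawn here, read from left to right, is a 1,3-dipolar cycloaddition of a nitrone to an alkene.

Two bonds have to be made: C4-C2 and O8-C9. Each joins an atom of one molecule to an atom of the other. As drawn, nothing is severed outright. C4-N6 drops to a single bond, and C2-C9 drops to a single bond, so each molecule gives up one drawn double bond and every atom stays attached to its old neighbours.

What does the first molecule bring to these bonds? The nitrone is `C1CC1[N+:6](=[CH2:4])[O-:8]`. C4 is a methylene end with two hydrogens, double-bonded to N6. N6 carries the formal positive charge, a cyclopropyl group and O8, and O8 carries the formal negative charge.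

What does the second molecule bring? The alkene is `C/[CH:2]=[CH:9]/C=O`, an aldehyde with a trans double bond between C2 and C9. C2 carries a methyl group and one hydrogen. C9 carries one hydrogen and the formyl group.

Which end goes to which? The drawn reaction pairs the methylene end C4 with the methyl-bearing C2, and O8 with the formyl-bearing C9.

What is new in the product `C[C@H:2]1[CH2:4][N:6](C2CC2)[O:8][C@@H:9]1C=O`? It holds a five-membered ring made of N6, O8, C9, C2 and C4, and the formal charges are gone. N6 is now a neutral ring nitrogen that keeps its cyclopropyl group, O8 is a ring oxygen joined to N6 and C9, and C2 and C9 are stereocentres that hold the methyl group and the formyl group as ring substituents.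

Both barriers are electronic energies in the gas phase, counted from the separated molecules, on geometries from B3LYP-D3(BJ)/def2-SVP. The transition state computed for this step is the endo one. At B3LYP/def2-SVP this step's barrier is 14.9 kcal/mol, at B3LYP-D3(BJ)/def2-SVP 6.5 kcal/mol: a move by -8.4 kcal/mol. Of its class 299 steps are computed alike: for them that move has a median of -8.6 kcal/mol, and eight of ten lie between -10.1 kcal/mol and -7.3 kcal/mol: this step lies inside that span. What to allow for on a next step of this class computed alike: 1.5 kcal/mol around the barrier at B3LYP/def2-SVP with the class's median added, as in eight of ten or more of these steps. On this step itself 14.9 kcal/mol with the median added gives 6.3 kcal/mol, 0.2 kcal/mol from the 6.5 kcal/mol at B3LYP-D3(BJ)/def2-SVP: within that allowance.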